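Start with what hangs on the ring of `COC(=O)[C:10]1=[C:8](c2ccccc2F)[N:5](C)[C:9](=[O:4])[C:7]1=[O:2]`. It is a five-membered ring of one nitrogen and four carbons. N5 carries a methyl group. C8, next to it, carries a phenyl ring with a fluorine on it, and C10 carries the methyl ester group. C8 and C10 are joined by the ring double bond. The other two ring carbons, C9 and C7, are carbonyl carbons standing side by side: C9 holds O4 and C7 holds O2. C9 sits between the nitrogen and that second carbonyl, and C7 sits between C9 and the carbon with the ester on it.

The step as drawn runs `COC(=O)[C:10]1=[C:8](c2ccccc2F)[N:5](C)[C:9](=[O:4])[C:7]1=[O:2]>>COC(=O)[C:10](/[C:8](c1ccccc1F)=[N:5]/C)=[C:7]=[O:2].[C-:9]#[O+:4]`.

As drawn, from left to right, this step is a loss of carbon monoxide from a pyrrole-2,3-dione to an imidoylketene.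

Reading across the arrow, C9 leaves the ring and takes O4 with it as carbon monoxide. Two bonds break for that: N5-C9 and C9-C7. What stays behind is an open chain. In that chain N5-C8 rises to a double bond, C10-C8 drops to a single bond, and C7-C10 rises to a double bond; in the departing carbon monoxide, C9-O4 rises to a triple bond. C7 ends as the ketene carbon with O2 still on it. The ester stays on C10, the fluorinated ring stays on C8, and the methyl group stays on N5.

Here is how the structures looked to the forecaster. The forecaster reasoned that the bond between the two carbonyl carbons would be the weak one. It expected C9-C7 to stretch first and to be largely broken at the transition state. The forecaster thought that the nitrogen lone pair would feed into C9 and strengthen N5-C9. It expected that bond to loosen only afterwards, when the nitrogen was called on to form the imine. The forecaster concluded that the path would show two recognizable phases: the carbon-carbon bond going in the first, and the nitrogen letting go of C9 in the second. The forecaster judged the step uphill in electronic energy, so it expected the transition state to sit late. The forecaster thought the donation from nitrogen should keep the barrier down.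

Now the calculation. I want to follow C9 out of the ring and see what the energy does on the way. The level is B3LYP-D3(BJ)/def2-SVP in the gas phase and the energies are given in electronic energy, unless something else is named; a barrier is counted from the minimum at the reactant end of the path. By bond order is meant the Wiberg bond order in the IAO basis, by charge the IAO charge.

I stop once on the climb and read the pair of bonds that hold C9 in the ring. At 25% of the stretch of the path in which the bonds change the electronic energy at B3LYP-D3(BJ)/def2-SVP in the gas phase is 31.8 kcal/mol above the minimum at the reactant end of the path, with N5-C9 at 1.69 Å (bond order 0.74), C9-C7 at 1.92 Å (0.61).

Next comes the top of the climb. Where does it lie? The transition state lies at 53% of the stretch of the path in which the bonds change. And how high is it? The calculation puts the top at a barrier of 45.4 kcal/mol in electronic energy above the minimum at the reactant end of the path at B3LYP-D3(BJ)/def2-SVP in the gas phase. Right beside it stands a barrier of 42.7 kcal/mol in electronic energy above the minimum at the reactant end of the path at ωB97M-V/def2-TZVP//B3LYP-D3(BJ)/def2-SVP in the gas phase. The blind forecast of 33.0 kcal/mol for the barrier in electronic energy above the minimum at the reactant end of the path at B3LYP-D3(BJ)/def2-SVP in the gas phase came out 12.4 kcal/mol too low. Turning to the position of the top, the blind forecast that the transition state would be late holds: judged by how far the bond changes have come, the transition state is late.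

How do the two breaking bonds run along the path? N5-C9 reaches half of its change at 35% of the stretch of the path in which the bonds change, and C9-C7 reaches half of its change at 38% of that stretch. The blind forecast that C9-C7 would change before N5-C9 along the path stays open: the calculation does not settle it. For the shape of the path as a whole, the forecast that the path would run in two stages does not hold: along the path the bonds change in one stage.

The last stop lies on the far side of the top, and the same pair of bonds is again what to read. At 99% of the stretch of the path in which the bonds change the electronic energy at B3LYP-D3(BJ)/def2-SVP in the gas phase is 39.7 kcal/mol above the minimum at the reactant end of the path, with N5-C9 at 2.55 Å (bond order 0.09), C9-C7 at 2.84 Å (0.02).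

The point at 99% of that stretch is not the path's end: its energy stands 5.0 kcal/mol above the minimum at the product end of the path. The step carries a reaction energy of 34.7 kcal/mol in electronic energy between the minima at the two ends of the path at B3LYP-D3(BJ)/def2-SVP in the gas phase. On the same geometries the more reliable ωB97M-V/def2-TZVP gives this step a reaction energy of +25.6 kcal/mol.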